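At the reactant end of the path no bond has yet started to change, and two molecules stand there. One is the diazo compound `CC(=O)[C:1](C)=[N+:5]=[N-:6]`. Its diazo carbon C1 carries a methyl group and an acetyl group, and the carbonyl carbon of the acetyl group is bonded directly to C1. C1 is drawn with a double bond to N5. N5 carries a formal positive charge and has a double bond to the terminal nitrogen N6, which carries a formal negative charge. The other molecule is the alkyne `Br[C:2]#[CH:8]`, in which C2 and C8 are joined by a triple bond. C2 carries a bromine atom and C8 a hydrogen atom.

The whole step is drawn as `CC(=O)[C:1](C)=[N+:5]=[N-:6].Br[C:2]#[CH:8]>>CC(=O)[C@@:1]1(C)[N:5]=[N:6][C:2](Br)=[CH:8]1`. As drawn, from left to right, this step is a 1,3-dipolar cycloaddition of a diazo compound to an alkyne.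

Reading across the arrow, two bonds form: C1-C8 and N6-C2. The drawing fixes the pairing. C8, the carbon that bears hydrogen, joins the diazo carbon C1, and C2, the carbon that bears bromine, joins the terminal nitrogen N6. No bond breaks. C1-N5 drops to a single bond, and C8-C2 drops to a double bond. N5-N6 is drawn as a double bond on both sides of the arrow. The formal charges on N5 and N6 are absent from the product.

That product, `CC(=O)[C@@:1]1(C)[N:5]=[N:6][C:2](Br)=[CH:8]1`, is a five-membered ring that runs from C1 through N5, N6, C2 and C8 back to C1. C1 is its one saturated ring atom. It has four neighbours, all joined by single bonds: N5, C8, the methyl carbon and the acetyl carbonyl carbon. These are four different groups, and C1 is drawn as a stereocentre of one configuration. The methyl and acetyl groups stay on C1, and the acetyl group is the same on both sides of the arrow. The bromine atom stays on C2, which now stands between N6 and C8. The hydrogen atom stays on C8, which stands between C2 and C1. N5 and N6 bear no substituent on either side.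

Between these two ends lies the saddle point, where the reacting atoms C1, N5, N6, C2 and C8 form a ring of five atoms, with the acetyl carbonyl group turned s-trans to the C1-N5 bond.

A bond's progress is the share made of its change in Wiberg bond order from end to end of the path; the energies, electronic, in the gas phase, at B3LYP-D3(BJ)/def2-SVP, count from the complex of the two partners. 18.5 kcal/mol is the barrier, -44.1 kcal/mol the reaction energy. At the saddle point C1-C8 measures 2.24 Å (bond order 0.29) and N6-C2 measures 2.30 Å (bond order 0.25). 26%: so far, on the mean, the two forming bonds have come at the saddle point; over 233 steps of the class, computed alike, the median is 27%, and the middle eight tenths run from 23% to 30%: this step lies inside that span. Of these steps the half with a reaction energy of -44.0 kcal/mol or under has its saddle points at a median of 25%, the other half at 28%: in this class the bonds have come less far at the saddle points of the more downhill steps; this step is of the more downhill half. The 87 classes computed alike, cut in three by their median reaction energies: in the most downhill third (-107.9 kcal/mol to -31.5 kcal/mol) the classes' saddle points lie at a median of 27%, in the middle third at 39%, in the third at the uphill end (-9.5 kcal/mol to +39.7 kcal/mol) at 51%; this step's class, at -44.0 kcal/mol, is of the first third; for related steps textbooks know this direction, the more downhill the earlier the saddle point, as the Hammond postulate.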